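Which bonds have to be made and broken between the labelled atoms in `C/[CH:7]=[N+:6](/C)[O-:3].CCC[C:4]#[N:5]>>CCC[C:4]1=[N:5][C@@H:7](C)[N:6](C)[O:3]1`, and what does the barrier of this step come to in two kinds of calculation? As drawn, from left to right, this step is a 1,3-dipolar cycloaddition of a nitrone to a nitrile.

Two bonds have to be made, C7-N5 and O3-C4, and none has to be broken outright: every atom of the nitrone and of the nitrile stays attached to the neighbours it starts with. The nitrone supplies a chain of three atoms, O3, N6 and C7. C7 carries one hydrogen and a methyl group and is joined by a double bond to N6. N6 carries a second methyl group and a positive formal charge, and O3, bound to N6 by a single bond, carries the negative formal charge. The nitrile supplies two atoms, C4 and N5, joined by a triple bond, with a propyl group on C4 and no further group on N5. The new bonds pair the ends of the two molecules: C7 of the nitrone bonds to N5 of the nitrile, and O3 bonds to C4. The C7-N6 bond drops to a single bond, and the N5-C4 bond drops to a double bond. The N6-O3 bond is drawn single on both sides of the arrow. What is new in the product is a five-membered ring of O3, C4, N5, C7 and N6, neutral as drawn, with C7 a stereocentre bearing its hydrogen and methyl group.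

Counted from the separated molecules: electronic energies, gas phase, geometries from B3LYP-D3(BJ)/def2-SVP throughout. From M06-2X/def2-TZVP to ωB97M-V/def2-TZVP this step's barrier goes from 15.1 kcal/mol to 13.6 kcal/mol: by -1.5 kcal/mol. That move has a median of -1.3 kcal/mol in its class (49 steps computed alike) and runs from -1.9 kcal/mol to -0.8 kcal/mol in eight of ten: this step lies inside that span. A next step of this class computed alike: its barrier at M06-2X/def2-TZVP plus the class's median, give or take 0.6 kcal/mol, is what to expect at ωB97M-V/def2-TZVP: it held in eight of ten or more of these steps. This step's own sum, 13.8 kcal/mol, misses its barrier at ωB97M-V/def2-TZVP by 0.2 kcal/mol: within the allowance; with nothing added the two barriers lie 1.5 kcal/mol apart; this step is itself among the 49 steps counted.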